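The forecaster thought at once of a cyclic hydrogen shift coupled to the opening of a small ring. The starting material, `C=[N:7]/C=[C:6]1/C[C:4]1(C)[CH3:8]`, carries a three-membered carbocycle with an exocyclic double bond at C6, and beyond that double bond sits the imine nitrogen N7, itself doubly bonded to a terminal methylene group. C4, a ring carbon, bears two methyl groups, one of them C8 with the hydrogen H8. In the product, `C=[NH+:7]/C=[C-:6]\C[C:4](C)=[CH2:8]`, the former H8 stands on N7, the ring is open, and C4 and C8 are drawn with a double bond between them. Read off the drawings, N7-H8 forms, C4-C6 breaks and C8-H8 breaks, while C4-C8 rises to a double bond. As drawn, N7 then bears a formal positive charge and C6 a formal negative one.

The forecaster reasoned that H8, C8, C4, C6, the vinylic carbon and N7 make up a cyclic array through which the hydrogen could pass from carbon to nitrogen. It reasoned that the product would carry a separated pair of charges, and that such a pair should be costly without a surrounding medium. The product was therefore expected to lie well above the starting material. From this the forecaster inferred that the transition state should be late and should look like the charge-separated product. The hydrogen was accordingly expected to be mostly handed over at that point, with its bond to the methyl carbon considerably stretched and its bond to nitrogen expected close to its final length. For the barrier, the forecaster argued that the breaking of a bond to hydrogen in an unactivated methyl group and the creation of opposite charges should both add to the cost. It thought that the opening of the small ring and the cyclic arrangement would keep the barrier from being greater still.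

The geometry of the hydrogen transfer comes first. In the starting minimum the optimised structure has C8-H8 at 1.10 Å at the reactant end of the path. At the saddle point the same bond appears as C8-H8 at 1.34 Å at the transition state. The forecast of 1.50 Å for C8-H8 is 0.16 Å longer than the calculated value. On the nitrogen side, the saddle point has N7-H8 at 1.37 Å, to be set beside N7-H8 at 1.03 Å at the product end of the path. For this contact, the blind forecast of 1.18 Å for N7-H8 at the transition state is 0.19 Å shorter than the calculated value. The ring bond is the third to ask about: the calculation finds C4-C6 at 1.46 Å at the reactant end of the path and C4-C6 at 2.37 Å at the transition state.

Lengths alone do not say how much bonding remains, and a second measure is needed; here charges are IAO charges and bond orders are Wiberg bond orders in the IAO basis. By that measure the two bonds to hydrogen appear as C8-H8 with a bond order of 0.46 at the transition state and N7-H8 with a bond order of 0.39. The ring bond is found as C4-C6 with a bond order of 0.31, and the incipient double bond as C4-C8 with a bond order of 1.35. Expressed as progress, C8-H8 has made 54% of its change in bond order, and N7-H8 has made 49% of its change in bond order. For the ring bond, C4-C6 has made 71% of its change in bond order. As for the course of the hydrogen transfer, along the path C8-H8 and N7-H8 change together, and the path has a single stage. Across all of them, the three forming and breaking bonds have made 58% of their change in bond order on average at the transition state. Concerning the place of the saddle point on the path, the blind forecast that the transition state would be late does not hold: the transition state is central.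

The charges on the two atoms that are drawn charged in the product can be followed in the same scheme. C6 is found as C6 with a charge of 0.01 e at the reactant end of the path and C6 with a charge of -0.25 e at the transition state. Nitrogen is found as N7 with a charge of -0.23 e at the reactant end of the path and N7 with a charge of -0.13 e at the transition state.

What remains is the energy, and its convention has to be fixed: energies are given in electronic energy at B3LYP-D3(BJ)/def2-SVP in the gas phase, unless something else is named, and a barrier is counted from the minimum at the reactant end of the path. Between the two minima the computed path gives a 52.9 kcal/mol reaction energy in electronic energy between the minima at the two ends of the path at B3LYP-D3(BJ)/def2-SVP in the gas phase. The saddle point corresponds to a 69.4 kcal/mol barrier in electronic energy above the minimum at the reactant end of the path at B3LYP-D3(BJ)/def2-SVP in the gas phase. The blind forecast of 46.0 kcal/mol for the barrier in electronic energy above the minimum at the reactant end of the path at B3LYP-D3(BJ)/def2-SVP in the gas phase lies 23.4 kcal/mol under the calculated value. B3LYP-D3(BJ)/def2-SVP puts this step's barrier too low: on the same geometries ωB97M-V/def2-TZVP gives 77.8 kcal/mol.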